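`FC(F)[C:5]#[N+:7][S-:4].O=S(=O)(c1ccc(Cl)cc1)[C:6]#[N:8]`

Question: what does this step do to its two molecules, bond by bond, and where does the calculation place it within its class?

A difluoromethyl group sits on C5 of `FC(F)[C:5]#[N+:7][S-:4]`, and a sulfonyl group carrying a para-chlorophenyl ring sits on C6 of `O=S(=O)(c1ccc(Cl)cc1)[C:6]#[N:8]`. The right-hand side is the single molecule `O=S(=O)(c1ccc(Cl)cc1)[c:6]1[s:4][n:7][c:5](C(F)F)[n:8]1`. As drawn, from left to right, this step is a 1,3-dipolar cycloaddition of a nitrile sulfide to a nitrile.

In the nitrile sulfide, C5 is triple-bonded to N7 and N7 is singly bonded to S4, in an unbranched chain; N7 has a formal positive charge and S4 a formal negative charge. In the nitrile, C6 is triple-bonded to N8 and singly bonded to the sulfonyl sulfur, which carries two oxygens; N8 is a terminal atom, and this molecule has no formal charges. The product is one neutral molecule built on a five-membered ring of two carbons, two nitrogens and one sulfur. Its ring runs S4, N7, C5, N8, C6 and back to S4. Two bonds form: C5-N8 joins the nitrile sulfide's carbon to the nitrile's nitrogen, and S4-C6 joins the nitrile sulfide's sulfur to the nitrile's carbon. No bond breaks. Written with localised bonds, the product has C5-N7 and N8-C6 as double bonds where the left-hand side has triple bonds. The formal charges on N7 and S4 are absent from the product. The ring sulfur is S4, and the sulfonyl sulfur stands outside the ring.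

One set of geometries, optimised at B3LYP-D3(BJ)/def2-SVP, serves both levels; electronic energies in the gas phase are used throughout; each reaction energy is taken between the separate, relaxed molecules of the two sides. The reaction energy of this step is -59.1 kcal/mol at B3LYP/def2-SVP, -66.7 kcal/mol at B3LYP-D3(BJ)/def2-SVP, a shift of -7.6 kcal/mol. Among the 61 steps counted for this class, shifts run from -7.8 kcal/mol to -5.9 kcal/mol in eight cases of ten, with a median of -7.0 kcal/mol; this step is among those counted and lies inside that span. As to a further step of the class, take 7.0 kcal/mol off its reaction energy at B3LYP/def2-SVP to estimate the one at B3LYP-D3(BJ)/def2-SVP, usually to within 1.1 kcal/mol, as far as that span reaches from the median; what the margin covers is the shift's spread among the counted steps, not the error of either level. Applied to this step, the rule turns -59.1 kcal/mol into -66.1 kcal/mol (less 7.0 kcal/mol), against -66.7 kcal/mol at B3LYP-D3(BJ)/def2-SVP; the difference, 0.6 kcal/mol, is inside the margin.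

How often such an estimate holds was counted on some computed cases of the class; for further cases it may hold less often.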